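`CC(=O)/[CH:6]=[N+:4](/C)[O-:1].CC(C)C[C:3]#[CH:2]`

Student: Can you walk me through this reaction, from the two starting molecules to the new ring?

Tutor: The reacting atoms form a ring of five atoms: O1, N4 and C6 come from one molecule, C2 and C3 from the other. As drawn, the reaction is `CC(=O)/[CH:6]=[N+:4](/C)[O-:1].CC(C)C[C:3]#[CH:2]>>CC(=O)[C@H:6]1[N:4](C)[O:1][C:3](CC(C)C)=[CH:2]1`. As drawn, from left to right, this step is a 1,3-dipolar cycloaddition of a nitrone to an alkyne.

Take the left-hand molecule on its own, `CC(=O)/[CH:6]=[N+:4](/C)[O-:1]`. C6 carries one hydrogen and an acetyl group, and it is joined by a double bond to N4. N4 bears a methyl group and a positive formal charge, and O1, joined to N4, bears the negative formal charge. The other molecule is `CC(C)C[C:3]#[CH:2]`. Its triple bond is C2-C3: C2 is the end carbon with its hydrogen, and C3 carries the branched alkyl chain.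

Now compare the two sides of the arrow. Two bonds form, C6-C2 and O1-C3, and these two new bonds close the ring. C6-N4 drops to a single bond. C2-C3, triple in the alkyne, is drawn double in `CC(=O)[C@@H:6]1[CH:2]=[C:3](CC(C)C)[O:1][N:4]1C`. That ring holds one oxygen, one nitrogen and three carbons, and the formal charges on N4 and O1 are gone. The acetyl group stays on C6, and the alkyl chain stays on C3.

Now to the calculation: the setting, unless another is named: electronic energy, B3LYP-D3(BJ)/def2-SVP, the gas phase, with a barrier measured from the complex of the two partners. By bond order is meant the Wiberg bond order in the IAO basis.

How far apart are C6 and C2, and O1 and C3, close to the start of the stretch in which the bonds change? 4% of the way along the stretch of the path in which the bonds change, the electronic energy at B3LYP-D3(BJ)/def2-SVP in the gas phase lies 7.6 kcal/mol above the complex of the two partners; C6-C2 measures 2.63 Å (bond order 0.06), O1-C3 measures 2.49 Å (0.07).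

Where does the transition state lie? The transition state lies at 41% of the stretch of the path in which the bonds change.

And how high is it? The saddle point carries a 15.6 kcal/mol barrier at B3LYP-D3(BJ)/def2-SVP in the gas phase, in electronic energy, above the complex of the two partners, beside a 17.3 kcal/mol barrier at ωB97M-V/def2-TZVP//B3LYP-D3(BJ)/def2-SVP in the gas phase, in electronic energy, above the complex of the two partners. In the optimised structure the carbonyl group on C6 is s-trans, with its oxygen on the side of its bond to C6 away from the double bond C6-N4.

How far have the bond changes come at the transition state? Judged by how far the bond changes have come at the transition state, 32% on average (under 40% early, over 60% late), the transition state is early; the per cent of the stretch says where it lies on the way, which is another measure. The path has a single stage.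

Back to C6-C2 and O1-C3, now on the far side of the saddle point: what lengths and bond orders do they show at the next point we stop at? 74% of the way along the stretch of the path in which the bonds change, the electronic energy at B3LYP-D3(BJ)/def2-SVP in the gas phase lies 3.6 kcal/mol below the complex of the two partners; C6-C2 measures 1.74 Å (bond order 0.81), O1-C3 measures 1.78 Å (0.71). The path goes on beyond the point at 74% of that stretch: the energy there is still 36.3 kcal/mol above the minimum at the product end of the path. For the whole step the calculation gives a -39.9 kcal/mol reaction energy at B3LYP-D3(BJ)/def2-SVP in the gas phase, in electronic energy, between the minima at the two ends of the path.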